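Student: For the step `C[N+:1](=[CH2:6])[CH2-:3].Brc1ccc([C:8]#[CH:5])cc1>>C[N:1]1[CH2:6][CH:5]=[C:8](c2ccc(Br)cc2)[CH2:3]1`, how high is the barrier and what does the transition state look like?

Tutor: The forecaster thought at once that the three-atom unit around N1 should be very reactive. The step drawn here, read from left to right, is a 1,3-dipolar cycloaddition of an azomethine ylide to an alkyne. Partner A is `[CH2:6]=[N+:1]([CH2-:3])C`, which bears N1, C3 and C6, and partner B is `[CH:5]#[C:8]c1ccc(Br)cc1`, which bears C5 and C8.

Read the drawing before going on. N1 carries a methyl group, and C3 and C6 carry hydrogens alone. In partner B, C8 bears the bromophenyl ring and C5 bears a hydrogen. Two bonds form, C6-C5 and C3-C8. C6-N1 drops to a single bond, and C5-C8 drops to a double bond. The product holds a five-membered ring with a double bond in it.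

The forecaster reasoned that the bare ends would make partner A a high-lying dipole with two equivalent, strongly nucleophilic carbons. It expected partner B to be a willing acceptor, activated by conjugation with the aryl ring and made slightly poorer in electrons by the bromine. The forecaster concluded that the barrier above the complex of the two should be low.

The alkyne is unsymmetrical, and that would shape the two distances. The forecaster argued that attack should prefer the terminal carbon C5 because the aryl ring could then spread the negative charge developing on C8. It also expected the aryl group on C8 to hinder close approach. Both effects should push the same way, and C6-C5 should stand considerably more advanced than C3-C8 at the transition state. A barrier that low should mean an early transition state, and both forming bonds should still be long there.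

Now to the calculation. The level is ωB97M-V/def2-TZVP//B3LYP-D3(BJ)/def2-SVP in the gas phase, the energies are given in electronic energy and a barrier is counted from the complex of the two partners, unless something else is named. The path runs in one stage.

How high is the climb? In the calculation, keeping the structures of the saddle point and of the minima on both sides as B3LYP-D3(BJ)/def2-SVP gave them, the barrier in electronic energy above the complex of the two partners in the gas phase is 1.5 kcal/mol at B3LYP-D3(BJ)/def2-SVP, 1.6 kcal/mol at B3LYP/6-31G(d), 3.2 kcal/mol at M06-2X/def2-TZVP, 3.7 kcal/mol at ωB97X-D/def2-TZVP and 3.0 kcal/mol at ωB97M-V/def2-TZVP. The blind forecast of 7.0 kcal/mol for the barrier in electronic energy above the complex of the two partners at ωB97M-V/def2-TZVP//B3LYP-D3(BJ)/def2-SVP in the gas phase was 4.0 kcal/mol too high. For the whole step, the calculation arrives at a reaction energy of -83.7 kcal/mol in electronic energy between the minima at the two ends of the path at ωB97M-V/def2-TZVP//B3LYP-D3(BJ)/def2-SVP in the gas phase.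

Now look at the saddle point itself, one new bond at a time. The optimised structure has C6-C5 measuring 2.47 Å at the transition state, on the way to C6-C5 measuring 1.50 Å at the product end of the path. The blind forecast of 2.25 Å for C6-C5 at the transition state was 0.22 Å too short. The other new bond shows C3-C8 measuring 2.66 Å, on the way to C3-C8 measuring 1.51 Å at the product end of the path. The blind forecast of 2.50 Å for C3-C8 at the transition state was 0.16 Å too short. Side by side, C3-C8 at the transition state, 2.66 Å, is longer than C6-C5, 2.47 Å.

What does reaching that geometry cost each partner? The electronic distortion energy of partner A at B3LYP-D3(BJ)/def2-SVP in the gas phase, 3.1 kcal/mol, and that of partner B, 4.1 kcal/mol, are about the same. Against that cost stands an electronic interaction energy of -11.3 kcal/mol between the two distorted partners at the transition state at B3LYP-D3(BJ)/def2-SVP in the gas phase. On the orbital side, the gap from the HOMO of partner B to the LUMO of partner A at B3LYP-D3(BJ)/def2-SVP, 6.5 eV, is larger than the gap from the HOMO of partner A to the LUMO of partner B at B3LYP-D3(BJ)/def2-SVP, 2.8 eV.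

The remaining question is how far the bonds have come. Here bond orders are Wiberg bond orders in the IAO basis and charges are IAO charges, at B3LYP-D3(BJ)/def2-SVP. The forming bonds reach a C6-C5 bond order of 0.21 at the transition state and a C3-C8 bond order of 0.14. The bonds already present show a C6-N1 bond order of 1.33, a C5-C8 bond order of 2.62 and an N1-C3 bond order of 1.39. C6-C5 has made 18% of its change in bond order, and C3-C8 has made 11% of its change in bond order. The two forming bonds have made 14% of their change in bond order on average. As for the place of the saddle point along the path, the blind forecast that the transition state would be early holds: the transition state is early.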